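The groups around the reacting atoms can be read off `O=[N+]([O-])c1ccc(/[N:5]=[CH:2]/[CH:4]=[CH:8]\[CH3:9])cc1>>O=[N+]([O-])c1ccc([NH:5]/[CH:2]=[CH:4]\[CH:8]=[CH2:9])cc1`. On the left, N5 bears a benzene ring with a nitro group at the opposite ring position, and it is joined by a double bond to C2. C2 carries one hydrogen and links on to C4; C4 is drawn with a double bond to C8; C8 holds the methyl carbon C9, and H9 is one of the three hydrogens on C9. So the atom that gives up hydrogen stands at one end of the chain and the atom that receives it at the other, with C2, C4 and C8 in between. On the right, the former H9 stands on N5, and C9 has become a methylene end. The ring and the nitro group are drawn alike on both sides. H9-N5 forms and H9-C9 breaks. In the same step, C2-N5 drops to a single bond, C4-C2 rises to a double bond, C8-C4 drops to a single bond and C9-C8 rises to a double bond.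

As drawn, from left to right, this step is a [1,5] sigmatropic shift of hydrogen from a methyl group, cis to the imine carbon and facing the lone pair of nitrogen, to the nitrogen of a 1-azadiene, giving a dienamine.

How high is the barrier of this shift? One saddle point can be quoted as several numbers, all correct, so a discussion has to say which of them it means. Does the figure stay put from one level of theory to another? And where does the step end, relative to where it began?

Here the level is ωB97M-V/def2-TZVP//B3LYP-D3(BJ)/def2-SVP in the gas phase, energies are told in electronic energy and a barrier is measured from the reactant at its lowest located minimum, save where something else is named. On that footing the shift has a barrier of 28.5 kcal/mol at ωB97M-V/def2-TZVP//B3LYP-D3(BJ)/def2-SVP in the gas phase, in electronic energy, above the reactant at its lowest located minimum.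

What do other levels give for the same geometries? Level after level on the same structures (the saddle point and the minima on both sides, from B3LYP-D3(BJ)/def2-SVP), the barrier in electronic energy above the reactant at its lowest located minimum in the gas phase reads 24.5 kcal/mol at B3LYP-D3(BJ)/def2-SVP, 26.1 kcal/mol at B3LYP-D3(BJ)/def2-TZVP, 27.3 kcal/mol at M06-2X/6-311+G(d,p), 27.7 kcal/mol at ωB97X-D/6-311+G(d,p) and 28.5 kcal/mol at ωB97M-V/def2-TZVP.

The geometry's own level serves as the reference for the shifts. Taken from that reference, in electronic energy in the gas phase, the change from B3LYP-D3(BJ)/def2-SVP to B3LYP-D3(BJ)/def2-TZVP//B3LYP-D3(BJ)/def2-SVP raises the barrier, counted from the reactant at its lowest located minimum, by 1.6 kcal/mol. Next, in electronic energy in the gas phase, the change from B3LYP-D3(BJ)/def2-SVP to M06-2X/6-311+G(d,p)//B3LYP-D3(BJ)/def2-SVP raises the barrier, counted from the reactant at its lowest located minimum, by 2.8 kcal/mol. Likewise, in electronic energy in the gas phase, the change from B3LYP-D3(BJ)/def2-SVP to ωB97X-D/6-311+G(d,p)//B3LYP-D3(BJ)/def2-SVP raises the barrier, counted from the reactant at its lowest located minimum, by 3.2 kcal/mol.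

There remains the place where the step leads, the dienamine on the right. The step has a reaction energy of 0.8 kcal/mol at ωB97M-V/def2-TZVP//B3LYP-D3(BJ)/def2-SVP in the gas phase, in electronic energy, between the minima at the two ends of the path. The same step has a reaction energy of -1.0 kcal/mol at B3LYP-D3(BJ)/def2-SVP in the gas phase, in electronic energy, between the minima at the two ends of the path.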